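Put the first drawing on the board and look at what sits on the reacting atoms: `COC[C:11]1=[CH:10][C@H:7]2[CH2:5][CH2:9][C@@H:8]1[C:2](C#N)=[C:3]2C#N`. C7 and C8 are bridgeheads, and each carries one hydrogen and no group of its own. What hangs next to them? C3, bonded to C7, carries a cyano group, and C2, bonded to C8, carries the other one. C2 and C3 are joined by a double bond. C8 also touches C11, and C11 holds the group that interests us today. The double bond of C11 runs to C10, and C10 is joined to C7. A third link between the bridgeheads is made of the two methylene carbons, C5 and C9.

What has to happen? Read the whole change: `COC[C:11]1=[CH:10][C@H:7]2[CH2:5][CH2:9][C@@H:8]1[C:2](C#N)=[C:3]2C#N>>COC[c:11]1[cH:10][cH:7][c:3](C#N)[c:2](C#N)[cH:8]1.[CH2:5]=[CH2:9]`. Two bonds break, C7-C5 and C8-C9. C9-C5 rises to a double bond, and the bridge leaves as ethylene. You can write that small molecule as `C=C`. The ring of C7, C10, C11, C8, C2 and C3 stays behind as a benzene ring, with both cyano groups and the group from C11 still attached, here `COCc1ccc(C#N)c(C#N)c1`.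

All of this is common to the five members. What differs? The group on C11, and nothing else. That position stands beside the bridgehead C8 and beside C10, and it lies across the ring from C3. Three members join their group to C11 through carbon: the methoxymethyl member `COCC1=C[C@H]2CC[C@@H]1C(C#N)=C2C#N`, the propyl member `CCCC1=C[C@H]2CC[C@@H]1C(C#N)=C2C#N` and the isopropyl member `CC(C)C1=C[C@@H]2CC[C@H]1C(C#N)=C2C#N`. Of these three, the methoxymethyl group holds an oxygen one carbon away from the ring. The isopropoxy member `CC(C)OC1=C[C@H]2CC[C@@H]1C(C#N)=C2C#N` joins through oxygen. The acetyl(methyl)amino member `CC(=O)N(C)C1=C[C@@H]2CC[C@H]1C(C#N)=C2C#N` joins through a nitrogen that also bears a methyl group and an acetyl group.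

Before any number, ask yourself: how should the five barriers line up? The forecaster reasoned that the new benzene ring would drive the reaction. It reasoned that a group pushing electrons through the ring toward the two cyano groups should lower the barrier. The forecaster expected that the isopropoxy member would have the lowest barrier because its oxygen lone pair would feed the ring directly. It reasoned that the acetyl(methyl)amino member would come second because the acetyl carbonyl would claim part of the nitrogen lone pair. The forecaster judged that the three carbon groups would donate much less. It reasoned that the isopropyl member would come third and the propyl member fourth because the isopropyl group would donate slightly more. The forecaster expected that the methoxymethyl member would have the highest barrier because its oxygen would draw density out of the ring.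

Time for the calculation, with one convention in place: unless something else is named, an energy here is an electronic energy at ωB97M-V/def2-TZVP on geometries from B3LYP-D3(BJ)/def2-SVP in the gas phase, and a barrier is counted from the reactant at its lowest located minimum. On how the five barriers line up, the blind forecast that the barriers would rise in the order the isopropoxy member, the acetyl(methyl)amino member, the isopropyl member, the propyl member and the methoxymethyl member stays open: the calculation does not settle it: in rising order of the barrier in electronic energy above the reactant at its lowest located minimum at ωB97M-V/def2-TZVP//B3LYP-D3(BJ)/def2-SVP in the gas phase: the methoxymethyl member, 37.2 kcal/mol, and the propyl member, 37.2 kcal/mol, and the isopropyl member, 37.4 kcal/mol, and the isopropoxy member, 37.7 kcal/mol, and the acetyl(methyl)amino member, 37.9 kcal/mol, about the same. You can read the spread as a range of 0.7 kcal/mol between the lowest and the highest value of the barrier in electronic energy above the reactant at its lowest located minimum at ωB97M-V/def2-TZVP//B3LYP-D3(BJ)/def2-SVP in the gas phase in the series. A second look at the same climb gives a range of 0.6 kcal/mol between the lowest and the highest value of the barrier in electronic energy above the reactant at its lowest located minimum at B3LYP-D3(BJ)/def2-SVP in the gas phase in the series.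

What else differs from member to member? Take one quantity at a time, and begin with the energy of the whole change, from the bicyclic reactant to the benzene ring plus ethylene. In rising order of the reaction energy in electronic energy between the separate, relaxed molecules of the two sides at ωB97M-V/def2-TZVP//B3LYP-D3(BJ)/def2-SVP in the gas phase: the isopropoxy member, 6.7 kcal/mol, and the propyl member, 6.9 kcal/mol, and the isopropyl member, 7.1 kcal/mol, and the methoxymethyl member, 7.6 kcal/mol, about the same; the acetyl(methyl)amino member, 9.0 kcal/mol.

Next come the bonds themselves, and a word on terms: by bond order is meant the Wiberg bond order in the IAO basis, by charge the IAO charge, at B3LYP-D3(BJ)/def2-SVP. Where on the path does the saddle point stand? The transition state is central in all five members. And how far have the two breaking bonds travelled there? Take the methoxymethyl member, with carbon on C11: C7-C5 has made 53% of its change in bond order at the transition state of the methoxymethyl member, and C8-C9 has made 52% of its change in bond order. Put the two side by side and you have this: at the transition state of the methoxymethyl member, C7-C5 and C8-C9 are about equally far along.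

Now turn to oxygen on C11. Here C7-C5 has made 54% of its change in bond order at the transition state of the isopropoxy member, and C8-C9 has made 50% of its change in bond order. At the transition state of the isopropoxy member, C7-C5 and C8-C9 are about equally far along.

And with nitrogen on C11? Here C7-C5 has made 52% of its change in bond order at the transition state of the acetyl(methyl)amino member, and C8-C9 has made 51% of its change in bond order. At the transition state of the acetyl(methyl)amino member, C7-C5 and C8-C9 are about equally far along.

What about the charges at the same point of the path? Keep to the three kinds of atom that stand on C11, and set the members beside each other, one reacting carbon at a time. On C5, in the bridge, you find -0.27 e on C5 at the transition state of the methoxymethyl member, -0.28 e on C5 at the transition state of the isopropoxy member and -0.26 e on C5 at the transition state of the acetyl(methyl)amino member. Its partner in the bridge, C9, has -0.26 e on C9 at the transition state of the methoxymethyl member, -0.26 e on C9 at the transition state of the isopropoxy member and -0.26 e on C9 at the transition state of the acetyl(methyl)amino member. Finally, the bridgehead beside the varied position, C8, carries -0.10 e on C8 at the transition state of the methoxymethyl member, -0.11 e on C8 at the transition state of the isopropoxy member and -0.11 e on C8 at the transition state of the acetyl(methyl)amino member.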